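A forecaster working from the drawing alone had the two reactants, the product and the list of bonds that change, and it had no computed energy, length or bond order. The reaction as drawn is `[CH2:5]=[NH+:8][CH2-:2].CC(C)OC[C:6]#[CH:4]>>CC(C)OC[C:6]1=[CH:4][CH2:5][NH:8][CH2:2]1`. As drawn, from left to right, this step is a 1,3-dipolar cycloaddition of an azomethine ylide to an alkyne. Partner A is `[CH2:5]=[NH+:8][CH2-:2]`, which bears C2, C5 and N8, and partner B is `[CH:4]#[C:6]COC(C)C`, which bears C4 and C6. In partner A, N8 is joined to C5 by a double bond and to C2 by a single bond; it bears a formal positive charge, and C2 bears a formal negative charge. Neither carbon end carries a substituent. In partner B, C4 and C6 share a triple bond; C4 is the terminal carbon with its hydrogen, and C6 carries a methylene group that leads through an ether oxygen to an isopropyl group. Two bonds form, C5-C4 and C2-C6, so a ring of five atoms closes: C2, N8, C5, C4 and C6. In that ring C5-N8 drops to a single bond and C4-C6 drops to a double bond, while N8 keeps its hydrogen and ends up neutral.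

From these structures the forecaster reasoned that so unadorned a dipole should be very reactive. It concluded that the electronic barrier should be low. It expected the free energy cost to come chiefly from bringing two molecules together and freezing their rotations and translations. The forecaster judged that this entropic penalty would be large at room temperature and would fix the height of the barrier above the separated molecules. With a low intrinsic barrier and strong exothermicity, the transition state should be early. Both forming bonds should then be long at that point. C4 should be the more exposed and more electrophilic end of the triple bond, so the forecaster expected C5-C4 to be the shorter of the two.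

Now to the calculation. The setting, unless another is named: free energy (low modes after Grimme, 1 atm), ωB97M-V/def2-TZVP//B3LYP-D3(BJ)/def2-SVP, the gas phase, with a barrier measured from the separated molecules. The saddle point that links the two sides has a single imaginary frequency of 247i cm-1. The frontier levels of the separate partners come next. On the occupied side stand the HOMO of partner A at -4.3 eV at B3LYP-D3(BJ)/def2-SVP and the HOMO of partner B at -7.2 eV at B3LYP-D3(BJ)/def2-SVP. On the empty side stand the LUMO of partner A at 0.1 eV at B3LYP-D3(BJ)/def2-SVP and the LUMO of partner B at 0.6 eV at B3LYP-D3(BJ)/def2-SVP. The gap from the HOMO of partner A to the LUMO of partner B at B3LYP-D3(BJ)/def2-SVP, 4.9 eV, is smaller than the gap from the HOMO of partner B to the LUMO of partner A at B3LYP-D3(BJ)/def2-SVP, 7.3 eV.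

Reaching the saddle point means deforming each partner. The price of that deformation comes next: the electronic distortion energy of partner A at B3LYP-D3(BJ)/def2-SVP in the gas phase, 3.9 kcal/mol, and that of partner B, 4.8 kcal/mol, are about the same. Set against it stands an electronic interaction energy of -11.0 kcal/mol between the two distorted partners at the transition state at B3LYP-D3(BJ)/def2-SVP in the gas phase. The step then has to pass a 12.9 kcal/mol barrier above the separated molecules, in free energy (low modes after Grimme, 1 atm) at ωB97M-V/def2-TZVP//B3LYP-D3(BJ)/def2-SVP in the gas phase. The blind forecast of 21.0 kcal/mol for the barrier in free energy (low modes after Grimme, 1 atm) above the separated molecules at ωB97M-V/def2-TZVP//B3LYP-D3(BJ)/def2-SVP in the gas phase was 8.1 kcal/mol too high. The full step, from the reactants to the ring, carries a reaction energy of -70.1 kcal/mol between the separate, relaxed molecules of the two sides, in free energy (low modes after Grimme, 1 atm) at ωB97M-V/def2-TZVP//B3LYP-D3(BJ)/def2-SVP in the gas phase.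

Attention turns to the two carbon-carbon contacts of the saddle point. The contact at the terminal carbon comes out as a C5-C4 distance of 2.52 Å at the transition state. The forecast of 2.20 Å for C5-C4 was 0.32 Å too short. At the substituted carbon, the optimised structure has a C2-C6 distance of 2.55 Å. The forecast of 2.32 Å for C2-C6 was 0.23 Å too short. Inside the finished ring, the calculation has a C5-C4 distance of 1.51 Å at the product end of the path and a C2-C6 distance of 1.52 Å.

The electronic side of the same structure needs its own convention: charges are IAO charges and bond orders are Wiberg bond orders in the IAO basis, at B3LYP-D3(BJ)/def2-SVP. The two new contacts carry a bond order of 0.20 for C5-C4 at the transition state and a bond order of 0.18 for C2-C6. The bonds already present in the partners stand at a bond order of 1.37 for C5-N8, a bond order of 2.66 for C4-C6 and a bond order of 1.36 for N8-C2. At the terminus C5 the path runs from a charge of -0.36 e on C5 at the reactant end of the path to a charge of -0.30 e on C5 at the transition state. At the terminus C2 it runs from a charge of -0.37 e on C2 at the reactant end of the path to a charge of -0.32 e on C2 at the transition state. On the alkyne, C4 goes from a charge of -0.23 e on C4 at the reactant end of the path to a charge of -0.26 e on C4 at the transition state. Its neighbour C6 goes from a charge of -0.05 e on C6 at the reactant end of the path to a charge of -0.08 e on C6 at the transition state.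

Motion along the imaginary mode is the next question: C5-C4 makes up 56% of the stretching of the two forming bonds in the imaginary mode, and C2-C6 makes up 44% of the stretching of the two forming bonds in the imaginary mode. In terms of progress, C5-C4 stands at 17% of its change in bond order at the transition state, and C2-C6 stands at 16% of its change in bond order. At the transition state, C5-C4 and C2-C6 are about equally far along. On average the two forming bonds stand at 16% of their change in bond order at the transition state. On the position of the saddle point along the path, the blind forecast that the transition state would be early holds: the transition state is early.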